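The propanoyl member: `CCC(=O)[C:2]1=[CH:9][O:6][C:8]1(C)C>>CCC(=O)[C:2]([CH:9]=[O:6])=[C:8](C)C`. The cyclobutyl member: `C[C:8]1(C)[O:6][CH:9]=[C:2]1C1CCC1>>C[C:8](C)=[C:2](C1CCC1)[CH:9]=[O:6]`. Each of the two reactions drawn here, read from left to right, is a four-electron ring opening of a 2H-oxete.

The single change between the two structures is the group on C2: a propanoyl group in the propanoyl member, a cyclobutyl group in the cyclobutyl member. The propanoyl group is a three-carbon chain bound through its carbonyl carbon; the cyclobutyl group is a saturated four-carbon ring bound through one of its ring carbons. Each starting molecule is built on a four-membered ring of three carbons and one oxygen, with one double bond in the ring. Round that ring, C2 is double-bonded to C9, C9 is joined to O6, O6 to C8, and C8 back to C2; C8 carries two methyl groups and C9 one hydrogen. In both reactions O6-C8 breaks and the ring opens. O6-C9 rises to a double bond, C2-C8 rises to a double bond, and C9-C2 drops to a single bond. The changed group stands directly on C2, a reacting atom. Each product is an unsaturated aldehyde: C9 is the aldehyde carbon on C2, and C2 and C8 share a carbon-carbon double bond. In the propanoyl member the ketone carbonyl of the group stays as drawn; in the cyclobutyl member the four-carbon ring stays closed.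

One set of geometries, from B3LYP-D3(BJ)/def2-SVP, serves both kinds of energy, and the harmonic frequencies come from there too; which barrier is the lower is said only for gaps over 1.0 kcal/mol; the barriers are given at B3LYP-D3(BJ)/def2-SVP, in the gas phase, all of them; the two barriers have the same kind of zero: the reactant at its lowest located minimum; for the free energies every molecule counts as an ideal gas at 1 atm and 298.15 K. In electronic energy the calculation gives 19.7 kcal/mol for the propanoyl member and 26.4 kcal/mol for the cyclobutyl member, a gap of 6.7 kcal/mol with the propanoyl member as the lower. The propanoyl member comes to a barrier of 17.6 kcal/mol in free energy, the cyclobutyl member to one of 23.6 kcal/mol; the gap is 6.0 kcal/mol, and the lower barrier is the propanoyl member's. With the change of the kind of energy the propanoyl member's barrier moves by -2.1 kcal/mol and the cyclobutyl member's by -2.8 kcal/mol; the cyclobutyl member's barrier less the propanoyl member's makes a gap of +6.7 kcal/mol before the change and of +6.0 kcal/mol after, a move of 0.7 kcal/mol. Among 368 counted pairs that 264 reactions of the class form, the median size of a barrier's move is 1.9 kcal/mol, that of a gap's move 0.4 kcal/mol; 1.0 kcal/mol or less is the move of eight gaps in ten; where the gap is called in electronic energy, in 296 pairs, the order holds in free energy in 282, turns in none and is too close to call in 14; this pair is one of those counted. With a further pair of the class in view, take the gap in electronic energy as the estimate of the gap in free energy, usually to within 1.0 kcal/mol; the barriers themselves move at least twice as far: 1.9 kcal/mol in the median against 0.4 kcal/mol; what is counted is what the change of the kind of energy does to a pair's gap, not the error of the harmonic treatment. Here the gap moves by 0.7 kcal/mol, which is within the allowance of 1.0 kcal/mol; the order of the two holds, with the propanoyl member the lower in electronic energy as in free energy.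

How often such an estimate holds was counted on some computed cases of the class; for further cases it may hold less often.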